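In `[H]/N=[C:3]1\C[CH:2]1[NH:5]C` a three-membered carbon ring holds C3, which carries a doubly bonded nitrogen with one hydrogen, and next to it C2, which bears the nitrogen N5. That nitrogen holds a methyl group and the hydrogen H5. The second molecule, `[CH2:7]=[NH:1]`, has a double bond between C7 and N1, with only hydrogens on both ends. The drawn product `[H]/N=[C:3](/[CH2:7][NH2:1])C/[CH:2]=[N:5]/C` is an open chain, and the bonds that must change can be read from the two drawings. The ring bond C3-C2 breaks and C7-C3 forms. H5 passes from N5 to N1, so N5-H5 breaks and N1-H5 forms. C2-N5 rises to a double bond and C7-N1 drops to a single bond, all in the same step. At the saddle point the reacting atoms N1, C7, C3, C2, N5 and H5 form a ring of six atoms.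

The saddle point and the minima on both sides were optimised at B3LYP-D3(BJ)/def2-SVP, and every other level enters as a single point on those geometries. Two questions remain open. How high does this saddle point lie? And how far does that number differ from level to level? Barriers are counted from the separated molecules; unless something else is named they are given in electronic energy, in the gas phase, at B3LYP-D3(BJ)/def2-SVP.

The level that keeps the basis set of the geometry's own level comes first, and there set against B3LYP-D3(BJ)/def2-SVP, B3LYP/def2-SVP//B3LYP-D3(BJ)/def2-SVP raises the barrier, counted from the separated molecules, by 6.2 kcal/mol, both in electronic energy in the gas phase. The remaining level differs in functional and in basis set: set against B3LYP-D3(BJ)/def2-SVP, ωB97M-V/def2-TZVP//B3LYP-D3(BJ)/def2-SVP raises the barrier, counted from the separated molecules, by 10.1 kcal/mol, both in electronic energy in the gas phase.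

As for the barrier itself, with the saddle point and the minima on both sides kept as optimised at B3LYP-D3(BJ)/def2-SVP, the barrier in electronic energy above the separated molecules in the gas phase comes to 25.3 kcal/mol at B3LYP-D3(BJ)/def2-SVP, 31.5 kcal/mol at B3LYP/def2-SVP and 35.4 kcal/mol at ωB97M-V/def2-TZVP.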